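Bonds to make and break in `FC(F)[CH2:5][OH:3].CC[C:4](C(F)(F)F)=[O:8]>>FC(F)[CH:5]=[O:3].CC[C@H:4](C(F)(F)F)[OH:8]`: H5-C4 and H3-O8 form, H5-C5 and O3-H3 break. I read the left side atom by atom. C5 carries O3, H5 and a difluoromethyl group, and O3 carries H3. C4 carries O8, an ethyl group and a trifluoromethyl group. So both hydrogens leave one molecule and end up on the other. H5 passes from carbon to carbon. H3 passes from oxygen to oxygen. C5-O3 rises to a double bond. C4-O8 drops to a single bond. On the right, C4 holds four different groups: ethyl, trifluoromethyl, the former H5 and the oxygen O8 with the former H3.

As drawn, from left to right, this step is an uncatalysed transfer of two hydrogens from an alcohol to a carbonyl group.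

That settles what changes. Now I turn to the energy. The step runs through a saddle point. It was found, along with the minima on both sides, by optimisation at B3LYP-D3(BJ)/def2-SVP. Every other level here is a single point on those geometries. I have four questions. How high is the barrier at the geometry's own level? What do PBE0-D3(BJ)/def2-TZVP and ωB97M-V/def2-TZVP give for it? What is the reaction energy at each of the three levels? How far does each barrier differ from the one at the geometry's own level?

From here on, energies are given in electronic energy at B3LYP-D3(BJ)/def2-SVP in the gas phase and a barrier is counted from the separated molecules, unless something else is named. I begin with the geometry's own level, where the calculation finds a barrier of 21.3 kcal/mol in electronic energy above the separated molecules at B3LYP-D3(BJ)/def2-SVP in the gas phase. I keep the structures and take the next single point, which yields a barrier of 26.4 kcal/mol in electronic energy above the separated molecules at PBE0-D3(BJ)/def2-TZVP//B3LYP-D3(BJ)/def2-SVP in the gas phase. The remaining single point comes to a barrier of 32.3 kcal/mol in electronic energy above the separated molecules at ωB97M-V/def2-TZVP//B3LYP-D3(BJ)/def2-SVP in the gas phase.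

Now I leave the saddle point and compare the two sides of the drawn equation. I write down a 4.4 kcal/mol reaction energy in electronic energy between the separate, relaxed molecules of the two sides at B3LYP-D3(BJ)/def2-SVP in the gas phase. Beside it goes a 4.9 kcal/mol reaction energy in electronic energy between the separate, relaxed molecules of the two sides at PBE0-D3(BJ)/def2-TZVP//B3LYP-D3(BJ)/def2-SVP in the gas phase. The third entry is a 4.0 kcal/mol reaction energy in electronic energy between the separate, relaxed molecules of the two sides at ωB97M-V/def2-TZVP//B3LYP-D3(BJ)/def2-SVP in the gas phase.

Three barriers stand in my notes, so I return to them and take the shifts in the same order of levels. With B3LYP-D3(BJ)/def2-SVP as the reference, PBE0-D3(BJ)/def2-TZVP//B3LYP-D3(BJ)/def2-SVP gives a barrier, counted from the separated molecules, that is 5.1 kcal/mol higher, in electronic energy in the gas phase. One level remains. With B3LYP-D3(BJ)/def2-SVP as the reference, ωB97M-V/def2-TZVP//B3LYP-D3(BJ)/def2-SVP gives a barrier, counted from the separated molecules, that is 11.0 kcal/mol higher, in electronic energy in the gas phase.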